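`c1ccc2c(c1)[C@@H]1C[C@@H]3C[C@H]2C[C@](O3)([N:6](CC#C)CC#C)C1.C([CH2:4][Br:7])=C`

Two bonds concern you here, N6-C4 and C4-Br7, and you can see both in the step as drawn: `c1ccc2c(c1)[C@@H]1C[C@@H]3C[C@H]2C[C@](O3)([N:6](CC#C)CC#C)C1.C([CH2:4][Br:7])=C>>C([CH2:4][N+:6](CC#C)([C@@]12C[C@@H]3C[C@@H](C[C@H](C1)c1c3cccc1)O2)CC#C)=C.[Br-:7]`. Which is made and which is broken? N6-C4 forms and C4-Br7 breaks. Now read the structures. In the substrate, N6 has three carbon neighbours: two methylene groups, each carrying a carbon-carbon triple bond, and a cage carbon that also bears an oxygen. In the allyl bromide, C4 is a methylene carbon bonded to Br7 and to the vinyl group. In the product, N6 has four carbon neighbours and a formal positive charge, and Br7 stands alone as bromide. The triple bonds, the cage and the vinyl group stay as drawn.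

The change drawn is an SN2 attack on an alkyl halide by a tertiary amine.

How high does the barrier lie? Which kind of energy do you read it in, and from which zero do you count it? Fix the convention now: gas-phase electronic energy is meant, measured from the separated molecules, if nothing else is said. OrbMol v2 (a neural network potential) gave both energies and geometries.

What do you get under that convention? This step has a barrier of 26.4 kcal/mol, in electronic energy, above the isolated molecules. The path was followed from a single starting conformer.

Now go over to free energy. Free energy (1 atm, 298 K, low modes treated after Grimme) in place of electronic energy raises the barrier from the isolated molecules by 15.8 kcal/mol. What does that treatment of low modes do? It places each vibration between an oscillator and a free rotor, and the softer the vibration, the closer to the rotor. The step now has a barrier of 42.2 kcal/mol, in free energy, above the separated molecules.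

And the zero? You can also count from the pair that the two partners form. How far apart do the two zeros lie? Counting from the two partners' complex instead of the isolated molecules puts 7.9 kcal/mol on the electronic barrier. Counted that way, the step has a barrier of 34.3 kcal/mol, in electronic energy, above the complex of both partners. The fourth number for this one saddle point is a barrier of 36.7 kcal/mol, in free energy, above the complex of both partners. The potential imitates ωB97M-V/def2-TZVPD.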